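I take the drawing as it stands: `N#C[C:5](=[CH2:9])[CH-:1][N+:3]#[C:4]c1ccc(F)cc1>>N#C[C:5]1=[CH:1][N:3]=[C:4](c2ccc(F)cc2)[CH2:9]1`. C1 carries one hydrogen and the formal negative charge. N3, its neighbour, carries the formal positive charge. C4 is triple-bonded to N3 and bears the fluorophenyl group, with the fluorine para on that ring. C5 stands next to C1 and bears the cyano group. C9 is the methylene end, double-bonded to C5. So the chain runs C9, C5, C1, N3, C4, and its two ends are C9 and C4.

As drawn, from left to right, this step is a 1,5-electrocyclisation of a C-vinyl nitrile ylide.

Now the right side of the arrow. The ring there has five atoms. The formal charges are gone. C4-C9 forms, and that is the one new bond drawn. C5-C9 drops to a single bond. C1-C5 rises to a double bond. C4-N3 is drawn triple on the left and double on the right. No hydrogen moves: C1 keeps its one, C9 keeps its two. The cyano group stays on C5, and the fluorophenyl group stays on C4. The bond I watch is C4-C9.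

I need two conventions in hand. I fix the first: energies are given in electronic energy at B3LYP-D3(BJ)/def2-SVP in the gas phase and a barrier is counted from the minimum at the reactant end of the path, unless something else is named. I fix the second: the charges are IAO charges and the bond orders are of Wiberg's kind, in the IAO basis.

Now I walk the path. Where does the transition state lie? The transition state lies at 30% of the stretch of the path in which the bonds change. I look at C4-C9 at that place. 30% into the stretch of the path in which the bonds change, the electronic energy at B3LYP-D3(BJ)/def2-SVP in the gas phase stands at 10.6 kcal/mol above the minimum at the reactant end of the path; C4-C9 is 2.46 Å long (bond order 0.32).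

How far has C4-C9 come there in bond order? At the transition state the forming bond stands at 24% of its change in bond order; under 40% counts as early and over 60% as late, so it is early; the per cent of the stretch measures something else, the place on the way.

How high is the barrier? The calculation gives a 10.6 kcal/mol barrier at B3LYP-D3(BJ)/def2-SVP in the gas phase, in electronic energy, above the minimum at the reactant end of the path. Beside it stands an 8.5 kcal/mol barrier at ωB97M-V/def2-TZVP//B3LYP-D3(BJ)/def2-SVP in the gas phase, in electronic energy, above the minimum at the reactant end of the path.

I note the shape and move on. The path runs in one stage.

Where does the change in C4-C9 reach its midpoint? C4-C9 reaches half of its change at 49% of the stretch of the path in which the bonds change.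

I stay on C4-C9 for the next look. 98% into the stretch of the path in which the bonds change, the electronic energy at B3LYP-D3(BJ)/def2-SVP in the gas phase stands at 28.8 kcal/mol below the minimum at the reactant end of the path; C4-C9 is 1.66 Å long (bond order 0.96). From the point at 98% of that stretch the energy has 17.3 kcal/mol yet to fall to the minimum at the product end of the path. In the calculation the step comes to a -46.1 kcal/mol reaction energy at B3LYP-D3(BJ)/def2-SVP in the gas phase, in electronic energy, between the minima at the two ends of the path.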